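The question: for the step `CC[N:5]=[N+:3]=[N-:6].c1cc([C:1]#[CH:7])co1>>CC[n:5]1[n:3][n:6][c:1](-c2ccoc2)[cH:7]1`, how high is the barrier, and how far does its number differ from one level of theory to another?

Two bonds have to be made, N5-C7 and N6-C1, and no bond has to be broken outright. N5 is the azide nitrogen that carries the ethyl group, N3 is the central nitrogen with the formal positive charge, and N6 is the terminal nitrogen with the formal negative charge. On the other molecule, C1 is the alkyne carbon that carries the furan ring, and C7 is the alkyne carbon that carries the hydrogen. The nitrogen with the ethyl group thus joins the carbon with the hydrogen, and the terminal nitrogen joins the carbon with the furan ring. In the product, N5, N3, N6, C1 and C7 make up a five-membered ring, with the ethyl group on N5 and the furan ring on C1. N5-N3, N3-N6 and C7-C1 remain as links of that ring. The step drawn here, read from left to right, is a 1,3-dipolar cycloaddition of an azide to an alkyne.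

At the saddle point of this step the reacting atoms form a ring of five atoms. That saddle point and the minima on both sides were optimised at B3LYP-D3(BJ)/def2-SVP in the gas phase. Every other level in this answer is a single point on those geometries. Two things are open. How high does the saddle point stand above the two separated molecules? And what does each of the other levels do to that number? Energies are given in electronic energy at B3LYP-D3(BJ)/def2-SVP in the gas phase and a barrier is counted from the separated molecules, unless something else is named.

The shifts come first, one level at a time. In the calculation, going from B3LYP-D3(BJ)/def2-SVP to M06-2X/6-31G(d)//B3LYP-D3(BJ)/def2-SVP, in electronic energy in the gas phase, raises the barrier, counted from the separated molecules, by 3.6 kcal/mol. The second single point stands on the same saddle point and the same minima. On those structures, going from B3LYP-D3(BJ)/def2-SVP to PBE0-D3(BJ)/def2-TZVP//B3LYP-D3(BJ)/def2-SVP, in electronic energy in the gas phase, raises the barrier, counted from the separated molecules, by 3.2 kcal/mol. The third single point stands on them as well. Here, going from B3LYP-D3(BJ)/def2-SVP to ωB97X-D/def2-SVP//B3LYP-D3(BJ)/def2-SVP, in electronic energy in the gas phase, raises the barrier, counted from the separated molecules, by 3.8 kcal/mol.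

Now the barriers themselves, beginning at the level of the geometry. The step has a barrier of 14.2 kcal/mol at B3LYP-D3(BJ)/def2-SVP in the gas phase, in electronic energy, above the separated molecules. In the same order of levels as the shifts, the calculation then returns a barrier of 17.8 kcal/mol at M06-2X/6-31G(d)//B3LYP-D3(BJ)/def2-SVP in the gas phase, in electronic energy, above the separated molecules. Next comes a barrier of 17.4 kcal/mol at PBE0-D3(BJ)/def2-TZVP//B3LYP-D3(BJ)/def2-SVP in the gas phase, in electronic energy, above the separated molecules. The third single point yields a barrier of 18.0 kcal/mol at ωB97X-D/def2-SVP//B3LYP-D3(BJ)/def2-SVP in the gas phase, in electronic energy, above the separated molecules.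

What remains is the whole step, from the azide and the alkyne to the ring product. The level of the geometry assigns it a -75.3 kcal/mol reaction energy at B3LYP-D3(BJ)/def2-SVP in the gas phase, in electronic energy, between the separate, relaxed molecules of the two sides. The single points, in the same order, begin with a -80.3 kcal/mol reaction energy at M06-2X/6-31G(d)//B3LYP-D3(BJ)/def2-SVP in the gas phase, in electronic energy, between the separate, relaxed molecules of the two sides. Next comes a -78.4 kcal/mol reaction energy at PBE0-D3(BJ)/def2-TZVP//B3LYP-D3(BJ)/def2-SVP in the gas phase, in electronic energy, between the separate, relaxed molecules of the two sides. The third single point yields a -82.4 kcal/mol reaction energy at ωB97X-D/def2-SVP//B3LYP-D3(BJ)/def2-SVP in the gas phase, in electronic energy, between the separate, relaxed molecules of the two sides. Outside that comparison, ωB97M-V/def2-TZVP, which benchmarks usually find more accurate, gives this step a barrier of 19.7 kcal/mol and a reaction energy of -75.5 kcal/mol on the same geometries.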